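I take the drawing first. `[Rh+2:6]<-1<-2<-3<-4(<-[cH]5[cH]1[cH]4[cH-]2[cH]35)(<-[n:2]1c(C(=O)[NH:1][C@H](C)C2CCCCC2)c(O)c(nc1-c1[cH:7]ccc(C)n1)O)[O:4]C(C)=[O:3]>>[Rh+2:6]<-1<-2<-3<-4<-5(<-[O:4]=C(C)[OH:3])(<-[cH-]6[cH]1[cH]2[cH]4[cH]63)[c:7]1c(-c2nc(c(O)c([n:2]52)C(=O)[NH:1][C@@H](C2CCCCC2)C)O)nc(cc1)C`
I begin at the cyclohexyl end. That ring hangs on a stereocentre with one methyl group, and the stereocentre sits on an amide nitrogen carrying H1. The amide carbonyl leads me to a pyrimidine ring with two hydroxyl groups. Beside the amide carbon lies N2, which lends its electrons to Rh6. Across that ring, between its two nitrogens, a pyridine ring is attached. This pyridine has a methyl group beside its nitrogen. C7 stands next to the carbon joining the two rings, and it holds H7. Now I reach the metal. In the starting complex Rh6 holds cyclopentadienyl and acetate. The drawing shows a metalation of an aromatic carbon by rhodium, with the proton passed to a bound carboxylate. In the drawing Rh6-C7 and H7-O3 form while C7-H7 breaks. Both energies and geometries rest on OrbMol v2, a neural network potential. Though it is not drawn, at the start C7 is in contact with Rh6.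

How far does C7 sit from Rh6 along the way? Does H7 travel in a straight line from C7 to O3? Does N2 stay on the metal while the pyridine ring comes in? Where does H1 sit relative to O4?

I walk the three points now, carbon first. Rh6-C7 goes from 2.44 Å in the reactant form to 2.16 Å in the transition structure and to 2.02 Å in the product form. C7-H7 is 1.08 Å in the reactant form and 1.27 Å at the transition state. H7-O3 is 1.38 Å at the saddle point and 0.98 Å in the product form. The angle C7-H7-O3 measures 172° at the transition state. In the reactant form Rh6-N2 is 2.14 Å, at the transition state 2.13 Å, in the product form 2.12 Å. Rh6-O4 stands at 2.09 Å at the saddle, against 2.05 Å in the reactant form and 2.16 Å in the product form. At the transition state the angle O4-Rh6-C7 comes to 97°. In the reactant form the distance H1···O4 is 1.9 Å, at the transition state 1.8 Å, in the product form 2.0 Å.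

Now I turn to the energies. OrbMol v2 aims to copy ωB97M-V/def2-TZVPD; a small network trained at that level on similar steps corrected the electronic energies. The system is a singly charged cation, taken without a counterion. The measure is gas-phase electronic energy, from the starting minimum. The step costs a barrier of 12.9 kcal/mol. The barrier comes from one starting conformer. Counted from the start, the final form is 6.0 kcal/mol lower. I also note a barrier of 18.9 kcal/mol for the way back. The start is the form with one arm of the carboxylate free, and the cost of getting there from the chelate is left out. The earlier and later steps of the cycle were not calculated. Zero-point energy is not part of the electronic energies, and a hydrogen moves in this step.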